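How high is the barrier for this shift, and what does its transition state look like?

Begin with what the forecaster could see, and what not. It had the two structures, the bonds that change, the level and the medium, and it had no number from any calculation. You can stand in the same place. Here is the step as drawn: `CC(=O)/[CH:5]=[CH:6]/[O:8][CH2:9][C:1]#[CH:3]>>CC(=O)[C@H:5]([CH:3]=[C:1]=[CH2:9])[CH:6]=[O:8]`. The step drawn here, read from left to right, is a propargyl Claisen-type [3,3]-sigmatropic rearrangement to an allene.

Read the drawing slowly. On the left, an acetyl group sits on C5, C5 is doubly bonded to C6, and C6 carries O8. O8 is joined to C9, and C9 to C1, the inner carbon of the triple bond that ends at C3. On the right, C5 carries the acetyl group, an aldehyde group made of C6 and O8, and the allene that runs through C3, C1 and C9. The new bond C5-C3 forms and O8-C9 breaks. C6-O8 rises to a double bond, and so does C9-C1. C5-C6 drops to a single bond, and the triple bond C1-C3 becomes a double bond. At the transition state the reacting atoms form a ring of six atoms.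

The forecaster reasoned that negative charge would gather on the fragment holding C5. It expected the acetyl group on that very atom to spread this charge and to lower the barrier relative to an unsubstituted shift. It argued that the linear alkyne would have to bend toward the allene, and that this bending would keep the barrier from dropping too far. The forecaster concluded that the barrier should lie somewhat below that of an unsubstituted shift of this kind. It expected O8-C9 to be stretched and C5-C3 to be long at the transition state. It judged that the transition state would be central between reactant and product.

Now to the calculation, one question at a time. What kind of path is this? The path has a single stage. The saddle point on it carries a single imaginary frequency of 514i cm-1.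

Start with the forming bond. On the product side the structure has a C5-C3 distance of 1.51 Å at the product end of the path, and the optimised saddle point has a C5-C3 distance of 2.19 Å at the transition state. The forecast of 2.25 Å for C5-C3 is 0.06 Å longer than the calculated value and counts as a hit.

Turn now to the bond that breaks. The path sets out from an O8-C9 distance of 1.43 Å at the reactant end of the path, and the saddle point has an O8-C9 distance of 1.82 Å at the transition state. The forecast of 2.05 Å for O8-C9 is 0.23 Å longer than the calculated value.

What does the motion at the saddle point look like? Of the stretching of the two forming and breaking bonds in the imaginary mode, C5-C3 makes up 40%.

Distances are one measure, and for the next question we need bond orders. The bond orders are of Wiberg's kind, in the IAO basis and the charges are IAO charges, at B3LYP-D3(BJ)/def2-SVP. The saddle point has C5-C3 with a bond order of 0.33 at the transition state and O8-C9 with a bond order of 0.50. Elsewhere in the ring stand C6-O8 with a bond order of 1.41 and C9-C1 with a bond order of 1.37. Beside them stand C5-C6 with a bond order of 1.40 and C1-C3 with a bond order of 2.44.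

How far has each of the two main bonds come? C5-C3 has covered 33% of the way to its product bond order, and O8-C9 has covered 46% of the way to its product bond order. On average the two forming and breaking bonds stand at 39% of their change in bond order. The blind forecast that the transition state would be central does not hold: this is an early transition state.

That leaves the energies you asked about. The level is ωB97M-V/def2-TZVP//B3LYP-D3(BJ)/def2-SVP in the gas phase and the energies are given in free energy (harmonic, 1 atm), unless something else is named; a barrier is counted from the minimum at the reactant end of the path. The step as a whole comes out with a reaction energy of -18.4 kcal/mol in free energy (harmonic, 1 atm) between the minima at the two ends of the path at ωB97M-V/def2-TZVP//B3LYP-D3(BJ)/def2-SVP in the gas phase.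

Now the climb itself, your first question, at each of the levels applied to the same structures. With the saddle point and the minima on both sides kept as optimised at B3LYP-D3(BJ)/def2-SVP, the barrier in free energy (harmonic, 1 atm) above the minimum at the reactant end of the path in the gas phase comes to 29.1 kcal/mol at B3LYP-D3(BJ)/def2-SVP, 34.1 kcal/mol at M06-2X/6-311+G(d,p), 35.0 kcal/mol at M06-2X/def2-TZVP, 33.4 kcal/mol at ωB97X-D/6-311+G(d,p) and 33.5 kcal/mol at ωB97M-V/def2-TZVP. The blind forecast of 26.0 kcal/mol for the barrier in free energy (harmonic, 1 atm) above the minimum at the reactant end of the path at ωB97M-V/def2-TZVP//B3LYP-D3(BJ)/def2-SVP in the gas phase lies 7.5 kcal/mol under the calculated value.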